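The ring of `C[B:4](C)[C@@H:9]1[CH:7]=[CH:6][CH:5]=[C:2]1C(F)F` has five carbon atoms and two double bonds, C7-C6 and C5-C2. The dimethylboryl group stands on C9, the one saturated ring carbon, which also bears a hydrogen. Boron, B4, is bonded to this carbon and to two methyl groups, three bonds in all. C9 has two ring neighbours. C2 carries the difluoromethyl group, and C7 bears just a hydrogen, as do C6 and C5. Boron therefore has one neighbouring carbon with the group and one without it.

Two shifts start from this one structure. The shift away from the group is drawn as `C[B:4](C)[C@@H:9]1[CH:7]=[CH:6][CH:5]=[C:2]1C(F)F>>C[B:4](C)[C@H:7]1[CH:9]=[C:2](C(F)F)[CH:5]=[CH:6]1`. Here B4-C7 forms and B4-C9 breaks. Around the ring, C9-C2 and C6-C5 each rise to a double bond, and C7-C6 and C5-C2 each drop to a single bond. Its product, `C[B:4](C)[C@@H:7]1[CH:6]=[CH:5][C:2](C(F)F)=[CH:9]1`, has boron on C7 and the group on C2, now a doubly bonded ring carbon. The shift onto the substituted carbon is drawn as `C[B:4](C)[C@@H:9]1[CH:7]=[CH:6][CH:5]=[C:2]1C(F)F>>C[B:4](C)[C@:2]1(C(F)F)[CH:9]=[CH:7][CH:6]=[CH:5]1`. Here B4-C2 forms and B4-C9 breaks. C9-C7 and C5-C6 each rise to a double bond, and C2-C5 and C6-C7 each drop to a single bond. Its product, `C[B:4](C)[C:2]1(C(F)F)[CH:9]=[CH:7][CH:6]=[CH:5]1`, has boron and the group on one ring carbon, C2. In both products boron stands on a saturated ring carbon, and the ring again has two double bonds. Both paths break B4-C9; they part at the carbon that receives boron.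

The forecaster reasoned that the difluoromethyl group would pull electron density away from C2. It reasoned that the end of the shift would need to be nucleophilic and that C2 would be the poorest such carbon of the ring. The forecaster argued that C7 would escape this penalty as a carbon with just a hydrogen. It also expected that the shift onto C2 would push the group out of conjugation with the diene, a mistaken premise, since the saturated difluoromethyl group has no π conjugation to lose, at most hyperconjugation. The forecaster expected that the shift away from the group would have the lower barrier, and it guessed a definite gap between the two barriers. What follows is electronic energy at ωB97M-V/def2-TZVP on geometries from B3LYP-D3(BJ)/def2-SVP in the gas phase wherever nothing else is named, with each barrier counted from the reactant at its lowest located minimum. The ordering of the two paths: the blind forecast that the shift away from the group path would have the lower barrier holds: the barrier in electronic energy above the reactant at its lowest located minimum at ωB97M-V/def2-TZVP//B3LYP-D3(BJ)/def2-SVP in the gas phase on the shift away from the group path, 5.8 kcal/mol, is lower than that on the shift onto the substituted carbon path, 6.9 kcal/mol. The blind forecast of 3.0 kcal/mol for the gap by which the shift away from the group path would lie below the other, both barriers taken in electronic energy above the reactant at its lowest located minimum at ωB97M-V/def2-TZVP//B3LYP-D3(BJ)/def2-SVP in the gas phase, came out 1.9 kcal/mol too large, which counts as a hit.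

What do the two saddle points look like? By bond order is meant the Wiberg bond order in the IAO basis, by charge the IAO charge, at B3LYP-D3(BJ)/def2-SVP. Start with the bonds that form and break: B4-C7 has covered 62% of the way to its product bond order at the transition state of the shift away from the group path, and B4-C9 has covered 53% of the way to its product bond order. The same two questions go to the other path: B4-C2 has covered 56% of the way to its product bond order at the transition state of the shift onto the substituted carbon path, and B4-C9 has covered 42% of the way to its product bond order. The transition state is central in both paths. Set side by side at the bond that both paths break, the share of its change in bond order that B4-C9 has made at the transition state of the shift onto the substituted carbon path, 42%, is smaller than that at the transition state of the shift away from the group path, 53%.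

Charge is the next question. For the migrating atom, the calculation has B4 with a charge of 0.30 e at the transition state of the shift away from the group path and B4 with a charge of 0.28 e at the transition state of the shift onto the substituted carbon path. At the carbon that boron leaves, the charge on C9 at the transition state of the shift onto the substituted carbon path, -0.20 e, and that at the transition state of the shift away from the group path, -0.18 e, are about the same.

The fork can now be settled in numbers. The shift away from the group path is favoured over the shift onto the substituted carbon path, of the paths computed, and the barrier in electronic energy above the reactant at its lowest located minimum at ωB97M-V/def2-TZVP//B3LYP-D3(BJ)/def2-SVP in the gas phase of the shift away from the group path lies 1.1 kcal/mol below that of the shift onto the substituted carbon path. The two products come next. The reaction energy in electronic energy between the separate, relaxed molecules of the two sides at ωB97M-V/def2-TZVP//B3LYP-D3(BJ)/def2-SVP in the gas phase on the shift onto the substituted carbon path, 2.0 kcal/mol, and that on the shift away from the group path, 2.1 kcal/mol, are about the same. A second pair of barriers comes from the geometry calculation itself: the barrier in electronic energy above the reactant at its lowest located minimum at B3LYP-D3(BJ)/def2-SVP in the gas phase on the shift onto the substituted carbon path, 8.3 kcal/mol, is higher than that on the shift away from the group path, 7.1 kcal/mol.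

Does the share of change in B4-C9 at the transition state go along with the barrier?

In this pair the lower barrier in electronic energy above the reactant at its lowest located minimum at ωB97M-V/def2-TZVP//B3LYP-D3(BJ)/def2-SVP in the gas phase goes with the larger share of its change in bond order that B4-C9 has made at the transition state.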